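`Cl[C:1]#[N+:8][O-:5].N#CC[N:9]=[CH2:3]`

The question is which bonds this step makes and changes, and how the step stands within its class. Chlorine sits on C1 of `Cl[C:1]#[N+:8][O-:5]`, with the positive charge on N8 and the negative charge on O5. In `N#CC[N:9]=[CH2:3]`, N9 bears a methylene group that ends in a cyano group, and C3 is a bare methylene end with two hydrogens. The step as drawn is `Cl[C:1]#[N+:8][O-:5].N#CC[N:9]=[CH2:3]>>N#CC[N:9]1[C:1](Cl)=[N:8][O:5][CH2:3]1`. The step drawn here, read from left to right, is a 1,3-dipolar cycloaddition of a nitrile oxide to an imine. Two bonds form: C1-N9 joins the chlorine-bearing carbon to the imine nitrogen, and O5-C3 joins the oxygen to the methylene end. C1-N8, drawn triple on the left, is a double bond on the right, and N9-C3 drops to a single bond. The product `N#CC[N:9]1[C:1](Cl)=[N:8][O:5][CH2:3]1` is a five-membered ring, running N9, C1, N8, O5, C3 and back to N9. N8 and O5 are neutral in it as drawn, and N9 has three carbon neighbours: C1, C3 and the methylene of the side chain. Reaction energies are differences between the separate, relaxed molecules of the two sides; the comparison is of electronic energies in the gas phase; one set of geometries, optimised at B3LYP-D3(BJ)/def2-SVP, serves both levels. This step's reaction energy reads -41.9 kcal/mol at B3LYP/def2-SVP and -47.6 kcal/mol at B3LYP-D3(BJ)/def2-SVP: a shift of -5.7 kcal/mol. Among the 74 steps counted for this class, shifts run from -8.3 kcal/mol to -5.7 kcal/mol in eight cases of ten, with a median of -7.3 kcal/mol; this step, one of those counted, lies at the upper end of that span. On a further step of the class, its reaction energy at B3LYP/def2-SVP less 7.3 kcal/mol stands for the one at B3LYP-D3(BJ)/def2-SVP; 1.6 kcal/mol is the margin, that span's farthest reach from its median; what the margin covers is the shift's spread among the counted steps, not the error of either level. For this step the rule yields -41.9 kcal/mol less 7.3 kcal/mol, that is -49.2 kcal/mol; the value computed at B3LYP-D3(BJ)/def2-SVP is -47.6 kcal/mol; the difference, 1.6 kcal/mol, is inside the margin.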